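What changes in `CCO[C:9]1=[CH:5][C@H:3](OC)[C:1]1=O>>CCO[C:9](/[CH:5]=[CH:3]/OC)=[C:1]=O`, and what barrier does the calculation give for that change?

C9 carries an ethoxy group through its oxygen and is doubly bonded to C5, which bears one hydrogen. C3, the neighbour of C5, bears a methoxy group and one hydrogen and is a stereocentre. C1, the neighbour of C3, is the ketone carbon, and its oxygen is its only substituent. The step drawn here, read from left to right, is an electrocyclic ring opening of a cyclobutenone to a vinylketene.

The reactant has a four-membered ring of carbon atoms, running C1, C3, C5, C9 and closed by the bond from C9 back to C1. The ketone carbon therefore stands between two ring carbons that each carry an ether oxygen: C9, an alkene carbon, on one side and C3, a saturated carbon, on the other. One bond is lost in this step: C1-C3 breaks, and the ring opens. No bond forms between atoms that were unbonded in the reactant. The other three ring bonds remain and change in order. C1-C9 rises to a double bond, C5-C3 rises to a double bond, and C9-C5 drops to a single bond. The product is an open chain with a ketene unit, in which C1 bears its oxygen and C9 through two double bonds. C9 keeps the ethoxy group, and the new alkene is drawn with C9 and the methoxy group trans across C5-C3. C3 is no longer a stereocentre.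

Barriers from the reactant at its lowest located minimum, in electronic energy, in the gas phase, on geometries optimised at B3LYP-D3(BJ)/def2-SVP. 24.8 kcal/mol at B3LYP-D3(BJ)/def2-SVP, 29.6 kcal/mol at ωB97M-V/def2-TZVP: this step's barrier moves by +4.8 kcal/mol between the two. Its class, 578 steps computed alike, has a median of +3.4 kcal/mol for that change, with eight of ten from +2.4 kcal/mol to +4.4 kcal/mol: this step lies over the upper end of that span. What to allow for on a next step of this class computed alike: 1.0 kcal/mol around the barrier at B3LYP-D3(BJ)/def2-SVP with the class's median added, as in eight of ten or more of these steps. For this step the sum did not come within the allowance: 28.2 kcal/mol, 1.4 kcal/mol from its barrier at ωB97M-V/def2-TZVP.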